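`[Rh+2:1]<-1<-2<-3<-4(<-[c-]5([c]1([c]4([c]3(C)[c]25C)C)C)C)([O:2]C(C(C)(C)C)=[O:7])<-[n:5]1c(N2CCNC(=O)[NH:4]2)cccc1-c1nccc[cH:3]1`

The organic partner is a pyridine held on Rh1 through its ring nitrogen N5. One carbon flanking N5 carries an outer pyridine ring, and the other carries a saturated ring; the ring nitrogen attached to the pyridine is bonded to a neighbouring nitrogen bearing H4, and that neighbour leads on to a carbonyl carbon. The step runs: `[Rh+2:1]<-1<-2<-3<-4(<-[c-]5([c]1([c]4([c]3(C)[c]25C)C)C)C)([O:2]C(C(C)(C)C)=[O:7])<-[n:5]1c(N2CCNC(=O)[NH:4]2)cccc1-c1nccc[cH:3]1>>[Rh+2:1]1<-2<-3<-4<-5(<-[n:5]6c(cccc6N6CCNC(=O)[NH:4]6)-c6[c:3]1cccn6)(<-[O:2]=C(C(C)(C)C)[OH:7])<-[c]1(C)[c]5([c]2([c]4([c-]13C)C)C)C`. What happens here is a carbon-hydrogen cleavage at rhodium in which a bound carboxylate takes the hydrogen. The ligands on Rh1 at the start include pentamethylcyclopentadienyl and pivalate. The energies and coordinates were obtained with OrbMol v2, a neural network potential. The system is a singly charged cation, taken without a counterion. The methylated ring holds the metal side-on through all of its carbons, each with a methyl group. The carboxylate reaches Rh1 through O2, O7 is its outer oxygen, and a tertiary butyl group sits on the carboxylate carbon. H3 sits on C3, a ring carbon of the outer pyridine next to the carbon joining both pyridines. In the drawing Rh1-C3 and H3-O7 form while C3-H3 breaks. In the end drawing, Rh1 carries C3 and N5 inside a new ring that runs through both pyridines, and the former carboxylate is a carboxylic acid held through O2.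

The drawing leaves several matters open. Where does C3 stand relative to the metal before any bond forms? The drawing leaves it out, but at the start C3 is in contact with Rh1. Rh1-C3 runs from 2.59 Å through 2.23 Å in the transition structure to 2.02 Å. How far has the hydrogen travelled at the transition state, and along what line? C3-H3 is 1.09 Å in the reactant form and 1.30 Å at the saddle. H3-O7 is 1.34 Å at the saddle and 0.98 Å in the product form. The angle C3-H3-O7 is 164° at the transition state. Does the carboxylate loosen its hold on the metal as it takes up the hydrogen? In the reactant form Rh1-O2 is 2.05 Å, at the saddle point 2.11 Å, in the product form 2.16 Å. What angles frame the metal as the new ring forms? The angle O2-Rh1-C3 measures 98° at the saddle, and the angle N5-Rh1-C3 moves from 78° at the transition state to 79° in the product form. Does H4 on the saturated ring reach toward O2 along the way? The distance H4···O2 passes from 2.0 Å through 1.8 Å at the saddle to 2.1 Å.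

How much energy does the step demand, and where does it end? OrbMol v2 was fitted to ωB97M-V/def2-TZVPD; a small network trained at this level on similar steps corrected the electronic energies. The electronic energies include no zero-point energy, and a hydrogen moves in this step. Values are gas-phase electronic energy, counted from the starting minimum. The forward path has an activation barrier of 5.1 kcal/mol. The barrier is that of one initial conformer. The barrier is counted from the form with a free carboxylate arm, not from the chelate. The step ends 14.4 kcal/mol below its start. The product form faces a return barrier of 19.5 kcal/mol. Only this one step of the cycle was computed.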